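In `COC(=O)[C@H]1[C@H]([N+](=O)[O-])[C@@:7]2(C)[N:1]=[N:4][C@@H:9]1[N:3]=[N:8]2>>COC(=O)[C@H]1[C@H]([N+](=O)[O-])[C:7](C)=[N:1][N:4]=[CH:9]1.[N:3]#[N:8]` the two bonds that have to break are C7-N8 and N3-C9. The step drawn here, read from left to right, is a retro-Diels-Alder loss of dinitrogen from the bicyclic adduct of an azine and an alkene. The reactant is a bicycle whose bridgeheads, C7 and C9, are linked by three bridges of two atoms each, and any two of those bridges close a six-membered ring. One bridge is N1 and N4, joined by a nitrogen-nitrogen double bond, with N1 on C7 and N4 on C9. Another is N8 and N3, joined in the same way, with N8 on C7 and N3 on C9. The remaining bridge consists of two saturated ring carbons, each with one hydrogen: the carbon on C7 bears a nitro group, drawn with a positive nitrogen and a negative oxygen, and the carbon on C9 bears a methyl ester group. C7 carries a methyl group as its fourth substituent, and C9 carries a hydrogen. The two breaking bonds are the links of the N8-N3 bridge to the bridgeheads, and N8-N3 rises to a triple bond in the dinitrogen that leaves. The product has a single six-membered ring, new in its chain of atoms C7, N1, N4 and C9: C7-N1 rises to a double bond, C9-N4 rises to a double bond, and N4-N1 drops to a single bond. C7 now bears the methyl group and C9 its hydrogen, each at the end of a carbon-nitrogen double bond. Geometries from B3LYP-D3(BJ)/def2-SVP; on them electronic energies in the gas phase, barriers from the reactant at its lowest located minimum. At B3LYP/def2-SVP this step's barrier is 8.0 kcal/mol, at B3LYP-D3(BJ)/def2-SVP 8.3 kcal/mol: a move by +0.3 kcal/mol. In its class, 376 steps computed alike, the same change comes to +0.3 kcal/mol in the median and to between +0.1 kcal/mol and +0.6 kcal/mol in eight of ten: this step lies inside that span. The class's median move is small, +0.3 kcal/mol, so it is the allowance that counts; what carries over to a next step computed alike is the barrier at B3LYP/def2-SVP plus the class's median, with an allowance of 0.3 kcal/mol, as an estimate of the barrier at B3LYP-D3(BJ)/def2-SVP: eight of ten or more of the counted steps lay inside. With nothing added this step's barriers at B3LYP/def2-SVP and at B3LYP-D3(BJ)/def2-SVP lie 0.3 kcal/mol apart; the class's median added gives a sum of 8.3 kcal/mol, 0.0 kcal/mol away: within the allowance. This step is not among the 376 steps counted.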